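Let us start with what the drawing shows. The reactant is `[H]/N=C(/N=C\C)N(C)N`, and with labels it is `[H]/N=[C:9](/[N:5]=[CH:4]\C)[N:3](C)N`. C9 carries three nitrogens: an imino nitrogen bearing a hydrogen, the nitrogen N5, and the nitrogen N3. N3 itself bears a methyl group and an amino group. N5 is doubly bonded to C4, and C4 holds a hydrogen and a methyl group. In the product, `C[CH:4]([N:5]=[C:9]=N)[N:3](C)N`, N3 stands on C4, and C9 is left with two nitrogens, each drawn with a double bond to it.

Reading the two drawings against each other, we get the list of changes. N3-C4 forms. N3-C9 breaks. C4-N5 drops to a single bond, and C9-N5 rises to a double bond. The four atoms N3, C9, N5 and C4 are linked in a chain in the reactant, so closing N3 onto C4 makes a ring of four atoms at the transition state.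

What would one expect from the structures alone? The forecaster reasoned that the lone pair of N3 is the nucleophile and that the neighbouring amino nitrogen sharpens it. It reasoned that N3 would lean toward the imine carbon C4 and that the old bond to C9 would lengthen only once that contact had developed. The forecaster pictured no intermediate, and it expected a single transition state with everything happening in one stage. The forecaster thought the cost would come from the tight ring, from the loss of conjugation around C9 and from the pyramidalisation of C4. It reasoned that the good nucleophile and the cumulated product should soften that cost. The forecaster judged that the product would lie somewhat above the reactant, and with the tight ring it expected a central transition state.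

Now we walk the path, and we need two conventions on the board. For the energies, barriers are counted from the minimum at the reactant end of the path; unless something else is named they are given in electronic energy, in the gas phase, at B3LYP-D3(BJ)/def2-SVP. For the bonds, by bond order is meant the Wiberg bond order in the IAO basis, by charge the IAO charge.

Where on the path is the top? We find that the transition state lies at 57% of the stretch of the path in which the bonds change. The thing to look at there is N3, with one carbon on each side of it: at 57% of the stretch of the path in which the bonds change the electronic energy at B3LYP-D3(BJ)/def2-SVP in the gas phase is 48.4 kcal/mol above the minimum at the reactant end of the path, with N3-C4 at 1.97 Å (bond order 0.47), N3-C9 at 1.56 Å (0.82). So much for the geometry; the climb itself comes out as a 48.4 kcal/mol barrier in electronic energy above the minimum at the reactant end of the path at B3LYP-D3(BJ)/def2-SVP in the gas phase. A single-point check on the same geometry yields a 47.1 kcal/mol barrier in electronic energy above the minimum at the reactant end of the path at ωB97M-V/def2-TZVP//B3LYP-D3(BJ)/def2-SVP in the gas phase. On the height, the blind forecast of 38.0 kcal/mol for the barrier in electronic energy above the minimum at the reactant end of the path at B3LYP-D3(BJ)/def2-SVP in the gas phase was 10.4 kcal/mol too low.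

Next we ask how the two bonds at N3 are spaced along the path. For the new bond, N3-C4 reaches half of its change at 58% of the stretch of the path in which the bonds change. For the old one, N3-C9 reaches half of its change at 78% of that stretch. The sequence: the blind forecast that N3-C4 would change before N3-C9 along the path holds: along the path N3-C4 changes before N3-C9.

As to the place of the saddle point among the bond changes, the forecast that the transition state would be central does not hold: judged by how far the bond changes have come, the transition state is early.

Then we go on to the product end and look again at the distance between N3 and C9 and at what C4 now holds: at 99% of the stretch of the path in which the bonds change the electronic energy at B3LYP-D3(BJ)/def2-SVP in the gas phase is 26.7 kcal/mol above the minimum at the reactant end of the path, with N3-C4 at 1.47 Å (bond order 0.97), N3-C9 at 2.18 Å (0.10).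

What remains is the overall form of the path. The blind forecast that the path would run in one stage does not hold: the path runs in two stages through a single transition state, with no minimum between them.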